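`C[C@:9]1(c2ccc(C#N)cc2)[CH:7]=[CH:2][O:6]1>>C/[C:9](c1ccc(C#N)cc1)=[CH:7]/[CH:2]=[O:6]`

`C[C@@:9]1(C(F)F)[CH:7]=[CH:2][O:6]1>>C/[C:9](C(F)F)=[CH:7]/[CH:2]=[O:6]`

The two reactions drawn here belong to one class: read from left to right, each is a four-electron ring opening of a 2H-oxete.

The single change in constitution between the two structures is the group on C9: the 4-cyanophenyl member carries a 4-cyanophenyl group there, the difluoromethyl member a difluoromethyl group. The rest of the two drawings is identical, except that C9 is drawn with opposite handedness in the two reactants, which does not affect the barriers. Each reactant is an oxete, a four-membered ring with one oxygen. Inside the ring, O6 joins C2 and C9, C2 and C7 share a double bond, and C9 is the saturated carbon, a stereocentre that also bears a methyl group. The bond changes are the same for both members. O6-C9 breaks, and that opens the ring. No bond forms between atoms that were unbonded. C2-C7 drops to a single bond, C7-C9 rises to a double bond, and O6-C2 rises to a double bond. The changed group sits directly on C9, an atom of the breaking bond, and stays on C9 in the product. In one member it is a benzene ring with the cyano group para to C9; in the other it is one carbon bearing two fluorines and a hydrogen. Each product is an open-chain enal: C2 is the aldehyde carbon, O6 its carbonyl oxygen.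

A gap is called only where it is larger than 1.0 kcal/mol; each structure is the one optimised at B3LYP-D3(BJ)/def2-SVP, whatever the level of its energy; every barrier below is an electronic energy in the gas phase; the zero of both barriers is the reactant at its lowest located minimum.

The 4-cyanophenyl member comes to a barrier of 23.0 kcal/mol at B3LYP/def2-SVP, the difluoromethyl member to one of 25.1 kcal/mol; the gap is 2.1 kcal/mol, and the lower barrier is the 4-cyanophenyl member's.

The 4-cyanophenyl member's barrier stands at 22.2 kcal/mol and the difluoromethyl member's at 24.8 kcal/mol at B3LYP-D3(BJ)/def2-SVP: the two lie 2.6 kcal/mol apart, and the 4-cyanophenyl member has the lower barrier.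

Between B3LYP/def2-SVP and B3LYP-D3(BJ)/def2-SVP the two barriers move by -0.8 kcal/mol (the 4-cyanophenyl member) and -0.3 kcal/mol (the difluoromethyl member); with its sign, as the difluoromethyl member's barrier less the 4-cyanophenyl member's, the gap reads +2.1 kcal/mol and then +2.6 kcal/mol: a move of 0.5 kcal/mol.

Across 368 counted pairs of 264 reactions in this class, 0.5 kcal/mol is the median size of a barrier's move and 0.2 kcal/mol that of a gap's; eight of ten gaps move by 0.4 kcal/mol or less; among the 294 pairs with a called gap at B3LYP/def2-SVP the order is the same at B3LYP-D3(BJ)/def2-SVP for 290, the other way round for none and too close to call for 4; this pair is one of those counted.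

As for a further pair of this class, the gap at B3LYP/def2-SVP stands for the gap at B3LYP-D3(BJ)/def2-SVP, give or take 0.4 kcal/mol in eight cases of ten; a barrier by itself moves by 0.5 kcal/mol in the median, at least twice as far as a gap (0.2 kcal/mol); how true either level is lies outside these numbers.

This pair's own move of the gap, 0.5 kcal/mol, lies beyond the 0.4 kcal/mol of eight in ten; and the order stands: the lower barrier is the 4-cyanophenyl member's at B3LYP/def2-SVP and at B3LYP-D3(BJ)/def2-SVP.

How often such an estimate holds was counted on some computed cases of the class; for further cases it may hold less often.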